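The reactant `C#C[CH2:4][N:3]=[C:5](C)[CH3:9]` is an imine whose nitrogen N3 carries a propargyl group. The methylene carbon C4 sits between the terminal alkyne and N3 and bears the hydrogen H4. On the other side of N3, the imine carbon C5 carries two methyl groups, one of which is C9. With the reacting atoms labelled, the step is written `C#C[CH2:4][N:3]=[C:5](C)[CH3:9]>>C#C[CH:4]=[N+:3]=[C-:5]C.[CH4:9]`. The products are methane, `[CH4:9]`, and a cumulated fragment, `C#C[CH:4]=[N+:3]=[C-:5]C`, in which N3 is drawn with a positive formal charge and C5 with a negative one. Read off the drawings, C9-C5 breaks, C4-H4 breaks and C9-H4 forms, while C4-N3 rises to a double bond. The atoms that take part are C4, N3, C5, C9 and H4.

What would one anticipate from these structures alone? The forecaster reasoned that H4 would have to bridge an awkward gap within this small set of atoms. It reasoned that the methyl carbon would have no means of stabilising itself as its link to C5 lengthens. The forecaster judged that the charge-separated cumulene would be costly to make, and it thought that the alkynyl group on C4 could give only limited help. A very demanding barrier was therefore expected. The forecaster argued that the transition state should lie toward the product side. It also expected the bond from C4 to H4 to lengthen before the new bond from C9 to H4 developed. Cleavage of the methyl group from C5 should, in the forecaster's view, come as a first stage, and capture of the hydrogen by the departing methyl fragment was expected as a second stage.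

Two conventions are needed for following the path. For the energies, the level is B3LYP-D3(BJ)/def2-SVP in the gas phase and the energies are given in electronic energy, unless something else is named; a barrier is counted from the minimum at the reactant end of the path. For the bonding descriptors, bond orders are Wiberg bond orders in the IAO basis and charges are IAO charges.

The place to begin is the reactant end of the stretch, with attention to the methyl carbon, its link to C5 and its distance from H4. There, 2% into the stretch of the path in which the bonds change, the electronic energy at B3LYP-D3(BJ)/def2-SVP in the gas phase stands at 31.2 kcal/mol above the minimum at the reactant end of the path; C9-H4 is 2.08 Å long (bond order 0.02), C9-C5 is 1.88 Å long (0.89), C4-H4 is 1.08 Å long (0.89).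

What to look at next is the position of H4 between its two carbon partners at the top of the profile, and the separation of the methyl carbon from C5 at that same point. In the calculation, 57% into that stretch the energy stands at 80.0 kcal/mol; C9-H4 is 1.37 Å long (bond order 0.53), C9-C5 is 2.25 Å long (0.35), C4-H4 is 1.45 Å long (0.41). This point is the saddle point itself, and for the step it defines a barrier in electronic energy above the minimum at the reactant end of the path at B3LYP-D3(BJ)/def2-SVP in the gas phase that comes to 80.0 kcal/mol. A single-point evaluation on the same geometries yields a barrier in electronic energy above the minimum at the reactant end of the path at ωB97M-V/def2-TZVP//B3LYP-D3(BJ)/def2-SVP in the gas phase that comes to 88.0 kcal/mol.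

With the path laid out, the forecast can be assessed item by item. Regarding the height of the climb, the blind forecast of 82.0 kcal/mol for the barrier in electronic energy above the minimum at the reactant end of the path at B3LYP-D3(BJ)/def2-SVP in the gas phase was 2.0 kcal/mol too high, which counts as a hit. As to where the saddle point lies, the blind forecast that the transition state would be late does not hold: judged by how far the bond changes have come, the transition state is central. The forecast that the path would run in two stages does not hold: the path runs in one stage. On the sequence of the two bonds to H4: the forecast that C4-H4 would change before C9-H4 along the path stays open: the calculation does not settle it.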